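`C[C:2](=[CH2:3])[C:4](F)=[CH2:7].c1cncc(C[CH:5]=[O:1])c1`

We need two new bonds on this board, C7-C5 and C3-O1, and the reaction as drawn is `C[C:2](=[CH2:3])[C:4](F)=[CH2:7].c1cncc(C[CH:5]=[O:1])c1>>C[C:2]1=[C:4](F)[CH2:7][C@H:5](Cc2cccnc2)[O:1][CH2:3]1`. Let us read the other changes off the structures. In the diene `[CH2:3]=[C:2](C)[C:4](=[CH2:7])F`, C2-C3 drops to a single bond. C7-C4 drops to a single bond as well, and C4-C2 rises to a double bond. In the aldehyde `[O:1]=[CH:5]Cc1cccnc1`, C5-O1 drops to a single bond. The product `C[C:2]1=[C:4](F)[CH2:7][C@H:5](Cc2cccnc2)[O:1][CH2:3]1` holds a six-membered ring of C2, C4, C7, C5, O1 and C3, with the methyl group on C2 and the fluorine on C4. As drawn, from left to right, this step is a hetero-Diels-Alder reaction of a diene with a heterodienophile.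

At the saddle point the reacting atoms form a ring of six atoms, and the shape is exo. That saddle point and the minima on both sides are optimised at B3LYP-D3(BJ)/def2-SVP in the gas phase. How high does the saddle point stand above the two molecules? How much energy does the whole step release? And how far do these numbers differ when we keep the structures and change the level?

Unless the sentence names something else, read every energy as electronic energy at B3LYP-D3(BJ)/def2-SVP in the gas phase and every barrier as measured from the separated molecules. The calculation gives a barrier of 17.3 kcal/mol in electronic energy above the separated molecules at B3LYP-D3(BJ)/def2-SVP in the gas phase. For the step as a whole we write down a reaction energy that comes to -29.7 kcal/mol in electronic energy between the separate, relaxed molecules of the two sides at B3LYP-D3(BJ)/def2-SVP in the gas phase.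

Now come the single points on these same structures, one functional after another and one basis set after another. We start with the basis set change on the functional we already have. Here we find a barrier of 16.1 kcal/mol in electronic energy above the separated molecules at B3LYP-D3(BJ)/6-31G(d)//B3LYP-D3(BJ)/def2-SVP in the gas phase. Beside it goes a reaction energy that comes to -29.6 kcal/mol in electronic energy between the separate, relaxed molecules of the two sides at B3LYP-D3(BJ)/6-31G(d)//B3LYP-D3(BJ)/def2-SVP in the gas phase. With B3LYP-D3(BJ)/def2-SVP as the reference, B3LYP-D3(BJ)/6-31G(d)//B3LYP-D3(BJ)/def2-SVP gives a barrier, counted from the separated molecules, that is 1.2 kcal/mol lower, in electronic energy in the gas phase.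

We now change the functional. The board gets a barrier of 20.1 kcal/mol in electronic energy above the separated molecules at M06-2X/6-31G(d)//B3LYP-D3(BJ)/def2-SVP in the gas phase. Beside it goes a reaction energy that comes to -35.1 kcal/mol in electronic energy between the separate, relaxed molecules of the two sides at M06-2X/6-31G(d)//B3LYP-D3(BJ)/def2-SVP in the gas phase. With B3LYP-D3(BJ)/def2-SVP as the reference, M06-2X/6-31G(d)//B3LYP-D3(BJ)/def2-SVP gives a barrier, counted from the separated molecules, that is 2.8 kcal/mol higher, in electronic energy in the gas phase.

We keep that functional and change the basis set. Now we have a barrier of 24.2 kcal/mol in electronic energy above the separated molecules at M06-2X/def2-TZVP//B3LYP-D3(BJ)/def2-SVP in the gas phase. Its partner is a reaction energy that comes to -29.5 kcal/mol in electronic energy between the separate, relaxed molecules of the two sides at M06-2X/def2-TZVP//B3LYP-D3(BJ)/def2-SVP in the gas phase. With B3LYP-D3(BJ)/def2-SVP as the reference, M06-2X/def2-TZVP//B3LYP-D3(BJ)/def2-SVP gives a barrier, counted from the separated molecules, that is 6.9 kcal/mol higher, in electronic energy in the gas phase.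

One functional remains, with two basis sets. We note a barrier of 22.5 kcal/mol in electronic energy above the separated molecules at ωB97X-D/6-311+G(d,p)//B3LYP-D3(BJ)/def2-SVP in the gas phase. Then we add a reaction energy that comes to -29.7 kcal/mol in electronic energy between the separate, relaxed molecules of the two sides at ωB97X-D/6-311+G(d,p)//B3LYP-D3(BJ)/def2-SVP in the gas phase. With B3LYP-D3(BJ)/def2-SVP as the reference, ωB97X-D/6-311+G(d,p)//B3LYP-D3(BJ)/def2-SVP gives a barrier, counted from the separated molecules, that is 5.2 kcal/mol higher, in electronic energy in the gas phase.

The last column of the board carries a barrier of 24.0 kcal/mol in electronic energy above the separated molecules at ωB97X-D/def2-TZVP//B3LYP-D3(BJ)/def2-SVP in the gas phase. Under it we put a reaction energy that comes to -28.6 kcal/mol in electronic energy between the separate, relaxed molecules of the two sides at ωB97X-D/def2-TZVP//B3LYP-D3(BJ)/def2-SVP in the gas phase. With B3LYP-D3(BJ)/def2-SVP as the reference, ωB97X-D/def2-TZVP//B3LYP-D3(BJ)/def2-SVP gives a barrier, counted from the separated molecules, that is 6.7 kcal/mol higher, in electronic energy in the gas phase.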